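Question: for the ring opening `O[CH2:1][c:7]1[n:5][cH:6][nH:3][n:4]1>>O[CH2:1][N:4]=[C:7]=[N:5][CH:6]=[NH:3]`, what would a forecaster who sees only the structures expect for the barrier, for the changing bonds and for the look of the transition state, and what does the calculation give?

The forecaster thought of a migration to an electron-deficient nitrogen. It reasoned that N4 would be left short of electrons as its bond to N3 gives way, and that C1 would slide across from C7 to fill the gap. The forecaster pictured C1 as a bridge between C7 and N4 at the transition state.

What the drawn structures show can be set beside this. The reactant `O[CH2:1][c:7]1[n:5][cH:6][nH:3][n:4]1` is a five-membered ring of two carbons and three nitrogens, with the hydroxymethyl carbon C1 attached to the ring carbon C7. In the product `[NH:3]=[CH:6][N:5]=[C:7]=[N:4][CH2:1]O` the ring is open. C1-C7 breaks, C1-N4 forms, and N4-N3 breaks. C7 stands in the product between two drawn double bonds, one to N4 and one to N5, and N3 has become the nitrogen of an imine group on C6. The reacting atoms form a ring of six atoms at the transition state.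

On the height of the barrier, the forecaster argued that the delocalised ring would be given up entirely. It reasoned that the hydroxymethyl carbon should have no special ability to support a bridging situation, and that the hydroxyl group would be too remote to help, which is a mistake: the hydroxyl sits on the migrating carbon C1 itself, where an oxygen lone pair can stabilise positive charge. The forecaster held that a weak nitrogen-nitrogen single bond should keep the barrier from being greater still. It expected the cost of the carbon-carbon bond and of the ring's delocalisation to outweigh that relief, so the barrier should stand above what pericyclic steps usually ask.

On the position, the forecaster reasoned that an energetically costly step should have a transition state like the product. It therefore expected the nitrogen-nitrogen bond to be largely gone and the new carbon-nitrogen bond to be fairly advanced.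

Now the calculation, beginning with geometry. In the reactant the calculation gives N4-N3 measuring 1.34 Å in the reactant as the data set optimised it and C1-C7 measuring 1.50 Å. The saddle point shows 2.04 Å for C1-N4 and 1.69 Å for C1-C7 and 2.45 Å for N4-N3 at the transition state. In the product the new bond appears with C1-N4 measuring 1.45 Å in the product as the data set optimised it. The saddle point has a single imaginary frequency of 519i cm-1.

For the electronic side a convention is needed: charges are IAO charges and bond orders are Wiberg bond orders in the IAO basis, at B3LYP-D3(BJ)/def2-SVP on the data set's geometries. On how far each bond has come: N4-N3 has made 84% of its change in bond order at the transition state, and C1-N4 has made 26% of its change in bond order. For the carbon-carbon bond, C1-C7 has made 41% of its change in bond order. The two breaking bonds can be set side by side: the bond order of C1-C7 at the transition state, 0.60, is larger than that of N4-N3, 0.22. As an average, the three forming and breaking bonds have made 50% of their change in bond order on average at the transition state, and the calculation gives a synchronicity of 0.67 at the transition state. The bonds that remain in the chain show a C7-N4 bond order of 1.84 at the transition state and an N3-C6 bond order of 1.79. The charges speak to the picture of N4 and N3. For N4 the calculation gives N4 with a charge of -0.28 e in the reactant as the data set optimised it and N4 with a charge of -0.20 e at the transition state. For N3 it gives N3 with a charge of -0.12 e in the reactant as the data set optimised it and N3 with a charge of -0.47 e at the transition state.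

The energies come next, and their convention is this: unless something else is named, an energy here is an electronic energy at ωB97X-D3/def2-TZVP in the gas phase, and a barrier is counted from the reactant as the data set optimised it. The energies at ωB97X-D3/def2-TZVP are those of the data set of Grambow, Pattanaik and Green; the set checked that the motion of the imaginary mode fits the bonds that change and reports no path followed down from the saddle point; bond orders, charges and any energy named at B3LYP-D3(BJ)/def2-SVP are ours, on the data set's geometries. The calculation gives an 85.3 kcal/mol barrier in electronic energy at ωB97X-D3/def2-TZVP in the gas phase (above the reactant as the data set optimised it). For the two sides it gives a reaction energy of 24.7 kcal/mol in electronic energy at ωB97X-D3/def2-TZVP in the gas phase (between the two sides as the data set optimised them). For the way back it gives a reverse barrier of 60.7 kcal/mol in electronic energy at ωB97X-D3/def2-TZVP in the gas phase (above the product as the data set optimised it).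

The verdicts follow, guess by guess. On the new bond: the blind forecast of 1.95 Å for C1-N4 at the transition state came out 0.09 Å too short, which counts as a hit. On the ring bond that breaks: the forecast of 1.85 Å for N4-N3 came out 0.60 Å too short. On the position of the saddle point: the blind forecast that the transition state would be late does not hold: the saddle point is central. On the barrier: the blind forecast of 75.0 kcal/mol for the barrier in electronic energy at ωB97X-D3/def2-TZVP in the gas phase (above the reactant as the data set optimised it) came out 10.3 kcal/mol too low.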